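Student: When somebody quotes "the barrier" of this rearrangement, which number is meant?

Tutor: Let us start from the structures. The reactant `CC(C)(C)O/[CH:6]=[CH:9]/[O:7][CH2:3]/[CH:1]=[CH:2]\C` is an allyl vinyl ether. C6 carries a tert-butoxy group, C9 is bonded to the ether oxygen O7, and O7 is bonded to the methylene carbon C3. C2 carries a methyl group. On the way to `CC(C)(C)O[C@H:6]([C@@H:2](C)[CH:1]=[CH2:3])[CH:9]=[O:7]`, C6-C2 forms and O7-C3 breaks. C9-O7 rises to a double bond and so does C3-C1, while C6-C9 drops to a single bond and C1-C2 drops to a single bond. The reacting atoms form a ring of six atoms at the transition state, in a boat shape.

The forecaster reasoned that the tert-butoxy group on C6 would act as a donor and should bring the barrier down somewhat against an unsubstituted allyl vinyl ether. It reasoned that the boat shape would add a penalty over a chair. For the reaction energy, the forecaster argued that the new carbonyl group should make the step release energy. It thought that giving up a doubly alkoxy-substituted alkene and an internal alkene for a terminal vinyl group would trim that release.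

Now a convention is needed: the level is ωB97M-V/def2-TZVP//B3LYP-D3(BJ)/def2-SVP in the gas phase and the energies are given in electronic energy, unless something else is named; a barrier is counted from the reactant at its lowest located minimum. For the saddle point the calculation gives a barrier in electronic energy above the reactant at its lowest located minimum at ωB97M-V/def2-TZVP//B3LYP-D3(BJ)/def2-SVP in the gas phase that comes to 35.5 kcal/mol. The blind forecast of 32.0 kcal/mol for the barrier in electronic energy above the reactant at its lowest located minimum at ωB97M-V/def2-TZVP//B3LYP-D3(BJ)/def2-SVP in the gas phase came out 3.5 kcal/mol too low. On the energy of the whole step, the blind forecast of -16.0 kcal/mol for the reaction energy in electronic energy between the separate, relaxed molecules of the two sides at ωB97M-V/def2-TZVP//B3LYP-D3(BJ)/def2-SVP in the gas phase came out 3.3 kcal/mol too high.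

That number is the bare electronic one, and other kinds of energy stand beside it. Zero-point energy is the vibrational energy that a molecule keeps even in its lowest vibrational state. With it included, going from electronic energy to electronic energy with zero-point energy at B3LYP-D3(BJ)/def2-SVP in the gas phase lowers the barrier, counted from the reactant at its lowest located minimum, by 1.8 kcal/mol. One kind further, going from electronic energy to enthalpy at B3LYP-D3(BJ)/def2-SVP in the gas phase lowers the barrier, counted from the reactant at its lowest located minimum, by 2.1 kcal/mol. Then, going from electronic energy to free energy (harmonic, 1 atm) at B3LYP-D3(BJ)/def2-SVP in the gas phase moves the barrier, counted from the reactant at its lowest located minimum, by 0.5 kcal/mol, which counts as about the same. The standard state of one molar comes next: going from electronic energy to free energy (harmonic, 1 M) at B3LYP-D3(BJ)/def2-SVP in the gas phase moves the barrier, counted from the reactant at its lowest located minimum, by 0.5 kcal/mol, which counts as about the same.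

The level of theory is the other thing that can be varied while the geometries stay as they are: on the geometries optimised at B3LYP-D3(BJ)/def2-SVP, the saddle point's and those of the minima on both sides, the barrier in electronic energy above the reactant at its lowest located minimum in the gas phase comes to 26.8 kcal/mol at B3LYP-D3(BJ)/def2-SVP, 30.6 kcal/mol at B3LYP/6-31G(d), 36.5 kcal/mol at M06-2X/def2-TZVP, 30.2 kcal/mol at PBE0-D3(BJ)/def2-TZVP and 35.5 kcal/mol at ωB97M-V/def2-TZVP. Against the geometry's own level, in electronic energy in the gas phase, the change from B3LYP-D3(BJ)/def2-SVP to M06-2X/def2-TZVP//B3LYP-D3(BJ)/def2-SVP raises the barrier, counted from the reactant at its lowest located minimum, by 9.7 kcal/mol. For another functional, in electronic energy in the gas phase, the change from B3LYP-D3(BJ)/def2-SVP to PBE0-D3(BJ)/def2-TZVP//B3LYP-D3(BJ)/def2-SVP raises the barrier, counted from the reactant at its lowest located minimum, by 3.4 kcal/mol. And in electronic energy in the gas phase, the change from B3LYP-D3(BJ)/def2-SVP to B3LYP/6-31G(d)//B3LYP-D3(BJ)/def2-SVP raises the barrier, counted from the reactant at its lowest located minimum, by 3.8 kcal/mol.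

So always ask which kind and which level are meant. With the low modes treated after Grimme, this saddle point has a barrier in free energy (low modes after Grimme, 1 atm) above the reactant at its lowest located minimum at ωB97M-V/def2-TZVP//B3LYP-D3(BJ)/def2-SVP in the gas phase that comes to 34.4 kcal/mol.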